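Notes for later, straight off the drawing. In `CC(=O)[N-:7][N+:6](C)=[CH2:8]`, N7 carries an acetyl group and the formal negative charge, N6 carries a methyl group and the formal positive charge, and C8 is a methylene end double-bonded to N6. In propene, `C[CH:2]=[CH2:4]`, C2 carries the methyl group and a hydrogen, and C4 is the methylene end of the double bond. The product side is `CC(=O)[N:7]1[N:6](C)[CH2:8][CH2:4][C@H:2]1C`, a pyrazolidine: a saturated five-membered ring with two adjacent nitrogens. The step drawn here, read from left to right, is a 1,3-dipolar cycloaddition of an azomethine imine to an alkene.

N7 and C8 are the two ends of the dipole, with N6 between them; C2 and C4 are the two alkene carbons. Two bonds form: C8-C4 forms between the two methylene ends, and N7-C2 forms between the acetyl-bearing nitrogen and the methyl-bearing carbon. C8-N6 drops to a single bond, and C4-C2 drops to a single bond. On the product side, N6 and N7 carry no formal charge. C8 and C4 are neighbouring ring methylene groups. C2 is a stereocentre, drawn with one configuration, bearing the methyl group, a hydrogen, N7 and C4.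

Only the level of the energy changes: the geometries are those of B3LYP-D3(BJ)/def2-SVP; by reaction energy is meant the difference between the separate, relaxed molecules of the two sides; electronic energies in the gas phase are used throughout. At B3LYP/def2-SVP this step's reaction energy is -41.1 kcal/mol; at B3LYP-D3(BJ)/def2-SVP it is -49.0 kcal/mol; the shift is -7.9 kcal/mol. Over 238 counted steps of this class, the median shift is -8.8 kcal/mol and eight of ten fall between -10.7 kcal/mol and -7.3 kcal/mol; among those counted, this step lies inside that span. As to a further step of the class, the reaction energy at B3LYP-D3(BJ)/def2-SVP is estimated as the one at B3LYP/def2-SVP less 8.8 kcal/mol, with a margin of 1.9 kcal/mol, as far as that span reaches from the median; such a margin covers the move from one level to the other and says nothing of the error left at the second. On this step: -41.1 kcal/mol less 8.8 kcal/mol gives -49.9 kcal/mol, where B3LYP-D3(BJ)/def2-SVP gives -49.0 kcal/mol; 0.9 kcal/mol apart, inside the margin.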